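What is the barrier of the step `CCO[CH2:1][C:7][O:6]C>>CCO/[CH:1]=[CH:7]\[O:6]C`, when one saddle point can be quoted as several correct numbers?

H1-C7 has to form and H1-C1 has to break. In the drawn reactant C7 carries two bonds, one to C1 and one to O6, while C1 holds H1, a second hydrogen, the ethoxy oxygen and C7. The step drawn here, read from left to right, is a 1,2-shift of hydrogen in a singlet carbene. With the former H1 on C7, C1-C7 rises to a double bond, and each oxygen stays on its carbon.

How high does the saddle point stand above the reactant? How far does that number move from one kind of energy to the next? How far does it move from one level of theory to another on unchanged geometries? And where does the step end?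

One convention comes first: unless something else is named, barriers are counted from the reactant at its lowest located minimum and given in electronic energy, in the gas phase, at ωB97M-V/def2-TZVP//B3LYP-D3(BJ)/def2-SVP. The calculation finds a 15.9 kcal/mol barrier in electronic energy above the reactant at its lowest located minimum at ωB97M-V/def2-TZVP//B3LYP-D3(BJ)/def2-SVP in the gas phase.

Now the kind of energy, one term at a time. With zero-point energy in the count, the step shows a 13.9 kcal/mol barrier in electronic energy with zero-point energy above the reactant at its lowest located minimum at ωB97M-V/def2-TZVP//B3LYP-D3(BJ)/def2-SVP in the gas phase. Next on the ladder comes a 13.6 kcal/mol barrier in enthalpy above the reactant at its lowest located minimum at ωB97M-V/def2-TZVP//B3LYP-D3(BJ)/def2-SVP in the gas phase. The free energy of activation is the enthalpy of activation minus the temperature times the entropy of activation. The harmonic treatment of the vibrations yields a 14.3 kcal/mol barrier in free energy (harmonic, 1 atm) above the reactant at its lowest located minimum at ωB97M-V/def2-TZVP//B3LYP-D3(BJ)/def2-SVP in the gas phase. A change in the treatment of low modes brings a 14.3 kcal/mol barrier in free energy (low modes after Grimme, 1 atm) above the reactant at its lowest located minimum at ωB97M-V/def2-TZVP//B3LYP-D3(BJ)/def2-SVP in the gas phase. Turning to the standard state, the harmonic treatment has a 14.3 kcal/mol barrier in free energy (harmonic, 1 M) above the reactant at its lowest located minimum at ωB97M-V/def2-TZVP//B3LYP-D3(BJ)/def2-SVP in the gas phase. The treatment of low modes then has a 14.3 kcal/mol barrier in free energy (low modes after Grimme, 1 M) above the reactant at its lowest located minimum at ωB97M-V/def2-TZVP//B3LYP-D3(BJ)/def2-SVP in the gas phase.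

The second question of movement concerns the level of theory, with the geometries held fixed. On the geometries optimised at B3LYP-D3(BJ)/def2-SVP, the saddle point's and those of the minima on both sides, the barrier in electronic energy above the reactant at its lowest located minimum in the gas phase comes to 14.9 kcal/mol at B3LYP-D3(BJ)/def2-SVP, 13.5 kcal/mol at PBE0-D3(BJ)/def2-TZVP, 16.0 kcal/mol at ωB97X-D/6-311+G(d,p), 15.4 kcal/mol at ωB97X-D/def2-TZVP and 15.9 kcal/mol at ωB97M-V/def2-TZVP. Each of three levels can also be set against the level that produced the geometries. Taking them in turn, in electronic energy in the gas phase, the change from B3LYP-D3(BJ)/def2-SVP to PBE0-D3(BJ)/def2-TZVP//B3LYP-D3(BJ)/def2-SVP lowers the barrier, counted from the reactant at its lowest located minimum, by 1.4 kcal/mol. Next, in electronic energy in the gas phase, the change from B3LYP-D3(BJ)/def2-SVP to ωB97X-D/6-311+G(d,p)//B3LYP-D3(BJ)/def2-SVP raises the barrier, counted from the reactant at its lowest located minimum, by 1.1 kcal/mol. Finally, in electronic energy in the gas phase, the change from B3LYP-D3(BJ)/def2-SVP to ωB97X-D/def2-TZVP//B3LYP-D3(BJ)/def2-SVP moves the barrier, counted from the reactant at its lowest located minimum, by 0.5 kcal/mol: the two values count as about the same.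

What remains is where the step leads. The step ends with a -50.5 kcal/mol reaction energy in electronic energy between the minima at the two ends of the path at B3LYP-D3(BJ)/def2-SVP in the gas phase. The same path shows a -47.2 kcal/mol reaction energy in electronic energy between the minima at the two ends of the path at ωB97M-V/def2-TZVP//B3LYP-D3(BJ)/def2-SVP in the gas phase.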